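The bonds to be made are named by the atom labels of `C/[N+:7]([CH2-:1])=[CH:3]\C#N.CO[C:6](C)=[CH2:5]>>CO[C@@:6]1(C)[CH2:1][N:7](C)[C@H:3](C#N)[CH2:5]1`. The step drawn here, read from left to right, is a 1,3-dipolar cycloaddition of an azomethine ylide to an alkene. In the ylide `[CH2-:1]/[N+:7](C)=[CH:3]/C#N`, N7 bears a formal positive charge and a methyl group; it is double-bonded to C3 and single-bonded to C1, a methylene carbon with a formal negative charge. C3 carries one hydrogen and the cyano group. In the alkene `[CH2:5]=[C:6](C)OC`, the terminal methylene carbon C5 is double-bonded to C6, which carries a methoxy group and a methyl group. Two bonds form between the partners: C3-C5 joins the cyano-bearing carbon of the ylide to the methylene end of the alkene, and C1-C6 joins the methylene end of the ylide to the substituted alkene carbon. C5-C6 drops to a single bond. The formal charges are gone in the product `CO[C@:6]1(C)[CH2:5][C@@H:3](C#N)[N:7](C)[CH2:1]1`, a five-membered ring of C1, N7, C3, C5 and C6, in which N7 is a neutral amine nitrogen with three single bonds. C3 and C6 each bear four different groups as drawn. Barriers are told in electronic energy, at B3LYP-D3(BJ)/def2-SVP; the zero of every barrier is the separated molecules; the geometries are those optimised in the gas phase, and a solvent model enters by single-point energies on them. From the gas phase to a conductor-like polarizable continuum model of acetonitrile this step's barrier goes from 7.5 kcal/mol to 10.6 kcal/mol, a shift of +3.1 kcal/mol with the change of medium. In the class as counted, 112 steps, the median of the shifts is +2.4 kcal/mol, and +1.7 kcal/mol to +3.5 kcal/mol is the span of eight in ten; this step, itself counted, lies within that span. As for a further step of this class, add 2.4 kcal/mol to the value in the gas phase, and the result estimates that step's barrier in the conductor-like model of acetonitrile, plus or minus 1.1 kcal/mol, the farthest that the span runs from its median; that margin is on the change of medium alone. Worked through for this step, 7.5 kcal/mol plus 2.4 kcal/mol equals 9.9 kcal/mol, beside 10.6 kcal/mol computed in the conductor-like model of acetonitrile, so that 0.7 kcal/mol lies between the two, inside the margin; had nothing been added, 3.1 kcal/mol would lie between the two.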